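Take the drawn step, `C[C:7]#[N+:1][O-:9].[CH2:8]=[O:6]>>C[C:7]1=[N:1][O:9][CH2:8][O:6]1`, and start with the bonds: C7-O6 and O9-C8 have to form. O6-C8 drops to a single bond, and C7-N1 goes from triple in the drawing to double. The step drawn here, read from left to right, is a 1,3-dipolar cycloaddition of a nitrile oxide to a carbonyl group. Partner A is `C[C:7]#[N+:1][O-:9]`, which bears N1, C7 and O9, and partner B is `[CH2:8]=[O:6]`, which bears O6 and C8.

What sits on the reacting atoms? C7 carries a methyl group and C8 carries two hydrogens. The product is a ring of five atoms. That leaves you with some open questions. What do the two new bonds look like at the saddle point? Does one partner hand charge to the other? How high is the climb, and where does it end?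

Go to the transition state. The optimised structure has 2.00 Å for C7-O6 and 2.06 Å for O9-C8 at the transition state. In the ring you find C7-O6 at 1.36 Å at the product end of the path and O9-C8 at 1.41 Å.

How do you put a measure on that progress? Here, the charges are IAO charges and the bond orders are of Wiberg's kind, in the IAO basis, at B3LYP-D3(BJ)/def2-SVP. C7-O6 has covered 27% of the way to its product bond order at the transition state, and O9-C8 has covered 34% of the way to its product bond order. On the bonds the partners bring along, you read a C7-N1 bond order of 2.17 and an O6-C8 bond order of 1.59. The two forming bonds have made 31% of their change in bond order on average, and the transition state is early. How many stages are there? The path has a single stage.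

Which partner gives electrons? In the calculation, partner A has given up 0.11 e of charge at the transition state, and partner B has taken up 0.11 e of charge at the transition state. Set the orbitals of the separate partners beside that: the gap from the HOMO of partner B to the LUMO of partner A at B3LYP-D3(BJ)/def2-SVP, 8.1 eV, is larger than the gap from the HOMO of partner A to the LUMO of partner B at B3LYP-D3(BJ)/def2-SVP, 5.6 eV.

Now for the energies, and note the convention: what follows is electronic energy at ωB97M-V/def2-TZVP on geometries from B3LYP-D3(BJ)/def2-SVP in the gas phase wherever nothing else is named, with each barrier counted from the complex of the two partners. What does it cost to bend each partner into shape? The electronic distortion energy of partner A at B3LYP-D3(BJ)/def2-SVP in the gas phase, 24.0 kcal/mol, is larger than that of partner B, 4.6 kcal/mol.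

So how high is the climb? The calculation gives a barrier of 14.1 kcal/mol in electronic energy above the complex of the two partners at ωB97M-V/def2-TZVP//B3LYP-D3(BJ)/def2-SVP in the gas phase.

And where does the step end? At the ring, with a -38.6 kcal/mol reaction energy in electronic energy between the minima at the two ends of the path at ωB97M-V/def2-TZVP//B3LYP-D3(BJ)/def2-SVP in the gas phase.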